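`[Au+:4]<-1(<-[P:3](C(C)C)(C(C)C)C(C)C)<-[C:1](C)#[C:5]1c1c(ccc(c1)S([C@H]1CCc2ccccc21)(=O)=O)[NH2:2]`

Your organic partner is an aniline whose ring carries a propynyl group on the carbon next to the amine, and a sulfonyl group bearing an indanyl ring para to N2; its alkyne pair C1 and C5 sits side-on on the gold atom Au4. Here is the step: `[Au+:4]<-1(<-[P:3](C(C)C)(C(C)C)C(C)C)<-[C:1](C)#[C:5]1c1c(ccc(c1)S([C@H]1CCc2ccccc21)(=O)=O)[NH2:2]>>[Au:4]([C:5]1c2c([NH2+:2][C:1]=1C)ccc(S(=O)(=O)[C@H]1CCc3c1cccc3)c2)<-[P:3](C(C)C)(C(C)C)C(C)C`. What else sits on Au4? The ligands on Au4 at the start include triisopropylphosphine. What happens here is the attack of an ortho heteroatom on an aryl alkyne bound to gold. As drawn, C1-N2 forms while Au4-C1 breaks. At the finish, Au4 holds only C5 and P3, and N2 is an ammonium nitrogen in a new ring made of N2, C1, C5 and two carbons of the benzene ring, with the methyl group still on C1. The neural network potential OrbMol v2 yielded both geometries and energies. The whole carries a single positive charge in all, with no counterion.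

The forecaster was given the structures, the type of step, the method and a remark on the start, but no number. The forecaster saw the phosphine as a strong donor that left the cation a moderate activator of the alkyne, its bulk hardly in the way of N2. It reasoned that N2 had to reach C1 in an endo closure, which meant bending the alkyne and turning the lone pair of N2 out of conjugation with the ring. It judged that the sulfonyl group para to N2 drained that lone pair, leaving a weaker nucleophile than plain aniline, while the methyl group on C1 helped that carbon carry positive charge. From those demands the forecaster expected a moderate barrier and a fairly late saddle point, with the metal slipping towards a single bond to C5. The product traded an alkyne pi bond for a sigma bond and gained a strong metal-vinyl bond, yet it held its charge on a bare ammonium nitrogen and gained no full pyrrole aromaticity, and the forecaster settled on a modestly downhill step.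

OrbMol v2 was fitted to ωB97M-V/def2-TZVPD; a small network taught at this level on similar steps corrected its electronic energies. How far up is the top? The measure is gas-phase electronic energy, from the starting form. The path crosses a saddle point 17.5 kcal/mol above the start. One initial conformer lies behind the barrier. The forecast of 17.0 kcal/mol for the barrier was 0.5 kcal/mol too low. And the finish? The second minimum sits 1.3 kcal/mol below the first, which leaves a return barrier of 18.8 kcal/mol. Zero-point energy is left out of the electronic energies. On the end minus the start the forecaster gave -7.0 kcal/mol, which is 5.7 kcal/mol too low.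

Now follow the atoms, beginning with the pair that joins. C1-N2 is 2.30 Å at the top and 1.52 Å at the finish. The guess for C1-N2 at the transition state, 2.00 Å, turned out 0.30 Å too short. At the outset Au4-C1 is 2.31 Å, at the top 2.86 Å, at the finish 3.10 Å. The guess for Au4-C1 at the transition state, 2.80 Å, proved 0.06 Å too short. What happens at the other contacts of gold? Au4-C5 is 2.31 Å at the outset, 2.11 Å at the top and 2.07 Å at the finish. Au4-P3 is 2.31 Å at the outset, 2.31 Å at the top and 2.32 Å at the finish. And the alkyne pair itself? C5-C1 moves from 1.22 Å through 1.26 Å at the top to 1.33 Å. At the top the angle Au4-C5-C1 comes to 114°; it is 75° at the outset and 130° at the finish. The angle P3-Au4-C5 is 169° at the top and 176° at the finish. The remaining steps of the cycle were not calculated.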